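`CC(=O)[N-:7]/[N+:8](C)=[N:2]/C.C[Se][CH:9]=[CH2:1]>>C[Se][C@@H:9]1[N:7](C(C)=O)[N:8](C)[N:2](C)[CH2:1]1`

`CC(=O)[N-:7]/[N+:8](C)=[N:2]/C.C1CC1[CH:9]=[CH2:1]>>CC(=O)[N:7]1[N:8](C)[N:2](C)[CH2:1][C@@H:9]1C1CC1`

Taken from left to right as drawn, the one reaction is a 1,3-dipolar cycloaddition of an azimine to an alkene and so is the other.

The same azimine stands on the left-hand side of the methylseleno member and of the cyclopropyl member: an open chain of three nitrogens, N7, N8 and N2. N7 carries an acetyl group and a negative charge, N8 a methyl group and a positive charge, N2 a methyl group, and a double bond joins N8 to N2. Beside the azimine stands an alkene, with C1 as its methylene end and C9 as the carbon that bears the group. The right-hand side of each member is one molecule, a five-membered ring of N7, N8, N2, C1 and C9. In both members, N2-C1 and N7-C9 form. No connection between atoms is gone: N2-N8 drops to a single bond, C1-C9 drops to a single bond, and the charges on N7 and N8 are gone.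

The one group that is changed sits on C9. In the methylseleno member it is joined to C9 through selenium; in the cyclopropyl member it is joined to C9 through one of its ring carbons. On the left-hand side the group therefore stands on an atom whose bonds change, an alkene carbon. On the right-hand side it stands on that same atom, now a ring carbon bonded to N7 and C1.

The four reaction energies are computed at B3LYP-D3(BJ)/def2-SVP for the gas phase; right-hand side less left-hand side, taken between the separate, relaxed molecules of the two sides: that is either member's reaction energy; reaction energies are ranked with their signs, the more negative being the lower, and not ranked at 1.0 kcal/mol or less apart; the structures of reactants and products were optimised once, at B3LYP-D3(BJ)/def2-SVP, and their harmonic frequencies come from that level too; in the free energies the temperature is 298.15 K and each molecule is an ideal gas at 1 atm; both reactions join two molecules into one; the entropy lost with the free motion of two molecules enters only the free energy, with a plus sign.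

Taken in electronic energy, the reaction energy is -45.3 kcal/mol in the methylseleno member's case and -51.8 kcal/mol in the cyclopropyl member's; the cyclopropyl member's reaction energy is the lower of the two, by 6.5 kcal/mol.

The methylseleno member has a reaction energy of -26.7 kcal/mol in free energy, the cyclopropyl member one of -32.3 kcal/mol: a difference of 5.6 kcal/mol, and the cyclopropyl member lies lower.

Run the cyclopropyl member's reaction forwards and the methylseleno member's backwards, on paper: the energy of that exchange is the cyclopropyl member's reaction energy less the methylseleno member's.

Between electronic energy and free energy the shifts in reaction energy are +18.6 kcal/mol for the methylseleno member, +19.5 kcal/mol for the cyclopropyl member; the difference reads -6.5 kcal/mol in electronic energy and -5.6 kcal/mol in free energy and so changes by 0.9 kcal/mol.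

Within the class (289 counted pairs from 214 reactions), one reaction energy shifts by 19.2 kcal/mol and a pair's difference by 0.6 kcal/mol (median sizes); in eight pairs out of ten the difference changes by 1.0 kcal/mol at most; a lower member can be named in electronic energy in 224 pairs: in free energy the same member is lower in 208, the other in none, and the call is too close in 16; that count includes this pair.

If a further pair from the class is to be judged, the difference in electronic energy is kept as the estimate in free energy, with 1.0 kcal/mol either way covering eight cases out of ten; the ranking is kept in 208 of 224 ranked pairs; one reaction energy alone shifts by 19.2 kcal/mol in the median, at least double the 0.6 kcal/mol of a difference; the accuracy of the harmonic treatment is not what these counts test.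

The rule, applied to this pair, misses by 0.9 kcal/mol, within the 1.0 kcal/mol allowed; in electronic energy as in free energy, the lower reaction energy belongs to the cyclopropyl member.

How often such an estimate holds was counted on some computed cases of the class; for further cases it may hold less often.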